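`[N-:8]=[N+:3]=[O:9].C[Si](C)(C)[C:7]#[CH:4]`

The trimethylsilyl group sits on C7 of the alkyne, and the neighbouring alkyne carbon C4 bears one hydrogen; in the other partner, O9 and N8 are the two ends of a three-atom chain around N3. The reaction as drawn is `[N-:8]=[N+:3]=[O:9].C[Si](C)(C)[C:7]#[CH:4]>>C[Si](C)(C)[c:7]1[o:9][n:3][n:8][cH:4]1`. As drawn, from left to right, this step is a 1,3-dipolar cycloaddition of nitrous oxide to an alkyne. In nitrous oxide, `[N-:8]=[N+:3]=[O:9]`, N3 carries the positive formal charge and the terminal N8 the negative one, while O9 is neutral. The alkyne `C[Si](C)(C)[C:7]#[CH:4]` has its triple bond between C7 and C4. O9-C7 forms at the silicon-bearing carbon and N8-C4 forms at the hydrogen-bearing carbon, and these two new bonds close the five-membered ring of `C[Si](C)(C)[c:7]1[o:9][n:3][n:8][cH:4]1`. O9-N3 and N3-N8, double in nitrous oxide, and C7-C4, triple in the alkyne, stand as ring bonds there, where N3 and N8 carry no formal charge. No structure was relaxed in a solvent model: each such model acts on the gas-phase geometries as they are; one level serves throughout, B3LYP-D3(BJ)/def2-SVP, and the energies are electronic; barriers are heights above the separated molecules. For this step the calculation gives a barrier of 22.6 kcal/mol in a conductor-like polarizable continuum model of acetonitrile and of 21.1 kcal/mol in the SMD (solvation model based on density) continuum model of acetonitrile, a shift of -1.5 kcal/mol with the change of model. Across the 119 steps counted in this class, the shifts centre on a median of -1.1 kcal/mol, with eight of ten inside -1.3 kcal/mol to -0.7 kcal/mol; this step belongs to those counted and lies below that span. If a further step of this class is in question, take 1.1 kcal/mol off its barrier in the conductor-like model of acetonitrile to estimate the one in the SMD model of acetonitrile, the margin being 0.4 kcal/mol, the span's greatest distance from the median; no error of a continuum model is in that margin, only the spread of the shift. Carried out on this step, the rule gives 22.6 kcal/mol less 1.1 kcal/mol, that is 21.5 kcal/mol; the calculation in the SMD model of acetonitrile gives 21.1 kcal/mol; the gap, 0.4 kcal/mol, lies inside the margin; had nothing been taken off, 1.5 kcal/mol would lie between the two; a step past the span's end nearer the median may still be inside the margin, which goes by the longer side.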